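Which bonds have to break in `C[C@@:5]1(C(F)(F)F)[CH2:1][C:4](=O)[O:2]1>>C[C:5](C(F)(F)F)=[CH2:1].O=[C:4]=[O:2]`, and what becomes of the atoms they joined?

Start with C1-C4 and C5-O2: those two bonds break, and both lie in the ring of the reactant. The step drawn here, read from left to right, is a loss of carbon dioxide from a beta-lactone ([2+2] cycloreversion to an alkene). Take the left side of the arrow. The reactant is a four-membered ring of C5, C1, C4 and O2, with O2 as the ester oxygen. C4 is the carbonyl carbon of that ring: it holds a doubly bonded oxygen outside the ring and single bonds to C1 and O2. C1 is a methylene carbon with two hydrogens, set between C4 and C5. C5 carries a methyl group and a trifluoromethyl group beside its ring bonds to C1 and O2, and it is a stereocentre as drawn. Now the right side, which has two molecules. One is an alkene with C1 as its methylene end and C5 as its other end, bearing the methyl and trifluoromethyl groups; this molecule has no stereocentre. The other is carbon dioxide, with C4 between O2 and the former carbonyl oxygen. No pair of atoms that stood apart in the reactant is joined on the product side. C1-C5 rises to a double bond, and O2-C4 rises to a double bond.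

A reaction energy is the difference between the separate, relaxed molecules of the two sides; the energies are electronic, in the gas phase; one set of geometries, optimised at B3LYP-D3(BJ)/def2-SVP, serves both levels. For this step the calculation gives a reaction energy of -9.7 kcal/mol at M06-2X/def2-TZVP and of -8.2 kcal/mol at ωB97M-V/def2-TZVP: the reaction energy shifts by +1.5 kcal/mol. Over 172 counted steps of this class, the median shift is +1.9 kcal/mol, with eight of ten between +1.2 kcal/mol and +2.3 kcal/mol; among those counted, this step lies inside that span. For a further step of this class, its reaction energy at M06-2X/def2-TZVP plus 1.9 kcal/mol stands for the one at ωB97M-V/def2-TZVP, allowing 0.7 kcal/mol, as far as that span reaches from the median; such a margin covers the move from one level to the other and says nothing of the error left at the second. On this step: -9.7 kcal/mol plus 1.9 kcal/mol gives -7.8 kcal/mol; the calculation at ωB97M-V/def2-TZVP has -8.2 kcal/mol; the difference, 0.4 kcal/mol, is inside the margin.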